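Notes on this step. The forecaster could see the structures, the bonds that change, the level, the medium and what was asked, and it could not see a single number from the calculation.

The step as drawn: `CO/[CH:7]=[CH:4]/[CH:5]=[CH:6]/C.O=C1OC[CH:2]=[CH:8]1>>CO[C@@H:7]1[CH:4]=[CH:5][C@H:6](C)[C@@H:2]2COC(=O)[C@H:8]12`. As drawn, from left to right, this step is a Diels-Alder reaction. Partner A is `C/[CH:6]=[CH:5]/[CH:4]=[CH:7]/OC`, which bears C4, C5, C6 and C7, and partner B is `O=C1[CH:8]=[CH:2]CO1`, which bears C2 and C8.

Reading the drawing: C7 carries the methoxy group and C6 carries the methyl group. Partner B has a five-membered ring as drawn, in which C8 is bonded to the carbonyl carbon and C2 to the ring methylene. Two bonds form, C6-C2 and C7-C8. C5-C4 rises to a double bond. C6-C5, C4-C7 and C2-C8 each drops to a single bond.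

Now the forecast. The forecaster reasoned that the methoxy group on C7 would push electron density through the diene to the far end, C6. It reasoned that the ester group would polarize the double bond of partner B. It expected C2 to be the electrophilic end of that bond, with C8 carrying partial negative character. The forecaster concluded that the strongest contact should be between C6 and C2. It expected C6-C2 to be the shorter forming bond at the transition state and C7-C8 to be stretched out.

For the barrier, the forecaster expected the methoxy group to lower it. It judged the lactone double bond a respectable dienophile that should lack strong activation. It expected the methyl group on C6 to add a small cost at the carbon that had to bond most. The forecaster inferred its figure for the barrier from the balance of these. The forecaster concluded that the transition state would be early because the forming bonds would still be long.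

Now the calculation. The saddle point has a single imaginary frequency of 498i cm-1, and the path has a single stage. The optimised structure has C6-C2 measuring 2.02 Å at the transition state: the forecast of 2.12 Å for C6-C2 came out 0.10 Å too long, which counts as a hit. The other forming bond comes with C7-C8 measuring 2.44 Å: the forecast of 2.50 Å for C7-C8 came out 0.06 Å too long, which counts as a hit. For scale, the path ends with C6-C2 measuring 1.53 Å at the product end of the path and C7-C8 measuring 1.57 Å.

Next, how far the bonds have come. Charges are IAO charges and bond orders are Wiberg bond orders in the IAO basis, at B3LYP-D3(BJ)/def2-SVP. The bond order of C6-C2 at the transition state, 0.49, is larger than that of C7-C8, 0.24. The diene carbons show C5-C4 with a bond order of 1.43 at the transition state, C6-C5 with a bond order of 1.36 and C4-C7 with a bond order of 1.40. The old double bond of partner B shows C2-C8 with a bond order of 1.38. C6-C2 has covered 50% of the way to its product bond order, and C7-C8 has covered 25% of the way to its product bond order. On average the two forming bonds stand at 37% of their change in bond order. The blind forecast that the transition state would be early holds: this is an early transition state.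

As for the sequence of the two bonds, along the path C7-C8 lags behind C6-C2. The motion at the saddle point carries the same imprint: of the stretching of the two forming bonds in the imaginary mode, C6-C2 makes up 79%.

The frontier orbitals of the separate partners come next. The calculation places the HOMO of partner A at -5.5 eV at B3LYP-D3(BJ)/def2-SVP and the LUMO of partner B at -1.5 eV at B3LYP-D3(BJ)/def2-SVP. The gap from the HOMO of partner A to the LUMO of partner B at B3LYP-D3(BJ)/def2-SVP, 4.0 eV, is smaller than the gap from the HOMO of partner B to the LUMO of partner A at B3LYP-D3(BJ)/def2-SVP, 7.3 eV.

Then the energies. Unless something else is named, barriers are counted from the separated molecules and given in electronic energy, in the gas phase, at ωB97M-V/def2-TZVP//B3LYP-D3(BJ)/def2-SVP. Across the whole step the calculation has a reaction energy of -35.9 kcal/mol at ωB97M-V/def2-TZVP//B3LYP-D3(BJ)/def2-SVP in the gas phase, in electronic energy, between the separate, relaxed molecules of the two sides. On the cost of reshaping the partners, the electronic distortion energy of partner B at B3LYP-D3(BJ)/def2-SVP in the gas phase, 14.3 kcal/mol, is smaller than that of partner A, 21.4 kcal/mol. Splitting the climb into its parts, the 21.4 kcal/mol of electronic energy to distort partner A, the 14.3 kcal/mol of electronic energy to distort partner B and the electronic interaction energy of -25.3 kcal/mol between them add up to the barrier of 10.4 kcal/mol in electronic energy above the separated molecules at B3LYP-D3(BJ)/def2-SVP in the gas phase. The climb itself comes out as a 17.5 kcal/mol barrier at ωB97M-V/def2-TZVP//B3LYP-D3(BJ)/def2-SVP in the gas phase, in electronic energy, above the separated molecules: the blind forecast of 19.0 kcal/mol for the barrier in electronic energy above the separated molecules at ωB97M-V/def2-TZVP//B3LYP-D3(BJ)/def2-SVP in the gas phase came out 1.5 kcal/mol too high, which counts as a hit.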